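`CCC[N+:3]([B-:5](Cl)(Cl)[CH2:9][CH:7]=[CH2:4])=[CH2:6]`

Which bond goes ahead in this step, the new C4-C6 or the old C9-B5 that has to go? Here is the reaction as drawn: `CCC[N+:3]([B-:5](Cl)(Cl)[CH2:9][CH:7]=[CH2:4])=[CH2:6]>>CCC[N:3]([B:5](Cl)Cl)[CH2:6][CH2:4][CH:7]=[CH2:9]`.

As drawn, from left to right, this step is a transfer of the allyl group from boron to the imine carbon within the adduct of an allylborane with an imine, over a ring of six, giving an aminoborane.

Read the left side with me. N3 carries the propyl group, B5 and a double bond to the methylene carbon C6, and it bears the formal plus charge. B5 bears the formal minus charge, two chlorines and the allyl group, attached through C9. At the far end of that allyl group, C4 is the methylene end of the double bond to C7.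

What has to happen? C4-C6 forms and C9-B5 breaks. On the right side you see that C7-C9 rises to a double bond, C4-C7 drops to a single bond, and N3-C6 drops to a single bond. Now walk round the ring: C4, C7, C9, B5, N3, C6, and back to C4. You count six atoms. How far has each bond come at the saddle point, and where does that point lie between the two ends?

By bond order is meant the Wiberg bond order in the IAO basis, by charge the IAO charge, at B3LYP-D3(BJ)/def2-SVP. The optimised saddle point is a chair, with lengths of 2.01 Å for C4-C6 and 1.80 Å for C9-B5 at the transition state. Set beside these C4-C6 measuring 1.54 Å at the product end of the path and C9-B5 measuring 1.64 Å at the reactant end of the path. The calculation puts the two bonds at a bond order of 0.49 for C4-C6 at the transition state and a bond order of 0.64 for C9-B5. How far along is each? C4-C6 has made 48% of its change in bond order, and C9-B5 has made 27% of its change in bond order. At the transition state, C9-B5 is less advanced than C4-C6. As for the sequence, along the path C4-C6 changes before C9-B5.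

Is there a stop on the way? The path runs in one stage. And the position of the saddle point? The two forming and breaking bonds have made 38% of their change in bond order on average at the transition state, and the transition state is early. What happens to the charge on the carbon that receives the new bond? You find -0.05 e on C6 at the reactant end of the path and -0.10 e on C6 at the transition state.

Now for the energy. Unless the sentence names something else, read every energy as electronic energy at ωB97M-V/def2-TZVP on geometries from B3LYP-D3(BJ)/def2-SVP in the gas phase and every barrier as measured from the reactant at its lowest located minimum. How high is the climb to the saddle point? The calculation finds a 9.2 kcal/mol barrier in electronic energy above the reactant at its lowest located minimum at ωB97M-V/def2-TZVP//B3LYP-D3(BJ)/def2-SVP in the gas phase. And where does the step end? It ends with a reaction energy that comes to -19.7 kcal/mol in electronic energy between the reactant and the product, each at its lowest located minimum at ωB97M-V/def2-TZVP//B3LYP-D3(BJ)/def2-SVP in the gas phase.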